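`C=[C:6]1[O:4][C:7](=O)[C@:3]1(C)C(=O)N(C)C`

The bonds that have to be made and broken all join the labelled atoms C3, C6, C7 and O4 in `C=[C:6]1[O:4][C:7](=O)[C@:3]1(C)C(=O)N(C)C>>C=[C:6]=[O:4].CN(C)C(=O)[C:3](C)=[C:7]=O`. As drawn, from left to right, this step is a [2+2] cycloreversion of a 4-alkylidene beta-lactone to two ketenes. The reactant `C=[C:6]1[O:4][C:7](=O)[C@:3]1(C)C(=O)N(C)C` is a lactone built on a four-membered ring of three carbons and one oxygen. Around the ring, C3 is bonded to C6, C6 to O4, O4 to C7 and C7 back to C3. C7 is the lactone carbonyl carbon and bears an exocyclic oxygen through a double bond. C6 carries a methylene end through an exocyclic double bond. C3 is a quaternary stereocentre with four carbon neighbours: C6 and C7 in the ring, and outside it a methyl group and the carbonyl carbon of a dimethylamide group. The nitrogen of that group bears two methyl groups, and no bond inside the group changes. No ring atom bears a hydrogen. Two bonds break: C3-C6, a carbon-carbon single bond, and C7-O4, the single bond between the carbonyl carbon and the ring oxygen. These two ring bonds share no atom. C3-C7 rises to a double bond, and O4-C6 rises to a double bond. No bond forms between atoms that were unbonded in the reactant. In the ketene `C=[C:6]=[O:4]`, C6 stands between its methylene end and O4, now a terminal oxygen. In the ketene `C[C:3](=[C:7]=O)C(=O)N(C)C`, C7 bears two double bonds, one to C3 and one to its carbonyl oxygen, while C3 keeps the methyl and dimethylamide groups and the stereocentre at C3 is gone. Both barriers are electronic energies in the gas phase, counted from the reactant at its lowest located minimum, on geometries from B3LYP-D3(BJ)/def2-SVP. This step's barrier reads 49.9 kcal/mol at B3LYP/def2-SVP and 48.3 kcal/mol at B3LYP-D3(BJ)/def2-SVP, a move by -1.6 kcal/mol. Among the 42 steps of its class computed alike the median move is -1.3 kcal/mol; between -1.9 kcal/mol and -1.0 kcal/mol lie eight of ten: this step lies inside that span. The barrier at B3LYP/def2-SVP with the class's median added came within 0.6 kcal/mol of the barrier at B3LYP-D3(BJ)/def2-SVP in eight of ten or more of these steps: allow for as much on a next step of the class. For this step too the sum came within the allowance: 48.6 kcal/mol, 0.3 kcal/mol from its barrier at B3LYP-D3(BJ)/def2-SVP; with nothing added the two barriers lie 1.6 kcal/mol apart; this step is itself among the 42 steps counted.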